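What can be read off before any number? The drawn reaction is `C1CC1[C:4]#[N+:2][O-:9].C[C:8]#[CH:1]>>C[c:8]1[c:4](C2CC2)[n:2][o:9][cH:1]1`. The nitrile oxide `[O-:9][N+:2]#[C:4]C1CC1` carries a cyclopropyl group on C4, and the alkyne `[CH:1]#[C:8]C` carries a methyl group on C8, with only hydrogen on C1. In the second member the alkyne is `[CH:1]#[C:8]COC`: the group on C8 is methoxymethyl, and nothing else in the pair differs. C4-C8 forms, O9-C1 forms, and a five-membered ring closes. The varied group sits on an atom that gains a bond, and its ether oxygen stands one carbon away from that atom.

What should that edit do to the barrier? The forecaster reasoned that neither group would touch the pi system of the triple bond directly. It judged the ether oxygen a mild perturbation. Any pull of that oxygen on C8 should ease the formation of C4-C8 and trim the barrier a little. The extra size of the methoxymethyl group at C8 should cancel part of that gain. The forecaster concluded that the two barriers would lie very close together, with the methoxymethyl barrier marginally below the methyl one.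

Unless something else is named, barriers are counted from the separated molecules and given in electronic energy, in the gas phase, at ωB97M-V/def2-TZVP//B3LYP-D3(BJ)/def2-SVP. The blind forecast that the two barriers would come out about the same does not hold: the barrier in electronic energy above the separated molecules at ωB97M-V/def2-TZVP//B3LYP-D3(BJ)/def2-SVP in the gas phase for the methyl member, 16.3 kcal/mol, is higher than that for the methoxymethyl member, 13.7 kcal/mol. As for the size of the gap, the blind forecast of 0.5 kcal/mol for the gap between the two barriers in electronic energy above the separated molecules at ωB97M-V/def2-TZVP//B3LYP-D3(BJ)/def2-SVP in the gas phase came out 2.1 kcal/mol too small. Stated member against member, the barrier in electronic energy above the separated molecules at ωB97M-V/def2-TZVP//B3LYP-D3(BJ)/def2-SVP in the gas phase of the methoxymethyl member lies 2.6 kcal/mol below that of the methyl member.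

An energy gap leaves a further question open: what does each transition state look like? Two bonds are forming there, and the varied group stands on an end of one of them. The bond to ask about is C4-C8, on the very carbon that holds the group; O9-C1, at the terminal carbon, comes then. Any answer needs a measure: bond orders are Wiberg bond orders in the IAO basis, at B3LYP-D3(BJ)/def2-SVP. Does the group on C8 pull the two bonds apart? C4-C8 and O9-C1 are about equally far along at the transition state of the methyl member, and at the transition state of the methoxymethyl member, C4-C8 and O9-C1 are about equally far along.

What happens when the members are set side by side, distance by distance? The two members are about the same in the C4-C8 distance, the O9-C1 distance, the mean share of their change in bond order that the two forming bonds have made and the synchronicity, all at the transition state. Does each saddle point stand near the start of the path or near its end? The transition state is early in both members.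

Where does the path finish? The methyl member arrives at `Cc1conc1C1CC1` and the methoxymethyl member at `COCc1conc1C1CC1`. What energy separates each closed ring from its separate molecules? The reaction energy in electronic energy between the separate, relaxed molecules of the two sides at ωB97M-V/def2-TZVP//B3LYP-D3(BJ)/def2-SVP in the gas phase for the methyl member, -82.1 kcal/mol, is higher than that for the methoxymethyl member, -85.3 kcal/mol.

The remaining thing to ask for is the pair of barriers at the level of the geometries. The barrier in electronic energy above the separated molecules at B3LYP-D3(BJ)/def2-SVP in the gas phase for the methoxymethyl member, 9.5 kcal/mol, is lower than that for the methyl member, 12.3 kcal/mol.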